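`C[CH:9](C)[CH2:7][N:3](C(N)=O)[OH:4]`

Start with the bonds, and take nothing on trust. C9-H4 forms. C9-C7 breaks, and O4-H4 breaks. These three changes can be read straight off the drawn structures, and C7-N3, a single bond in the reactant, rises to a double bond on the product side.

The reactant is `CC(C)CN(O)C(N)=O`, with labels `C[CH:9](C)[CH2:7][N:3](C(N)=O)[OH:4]`. N3 carries three things: the methylene carbon C7, the hydroxyl oxygen O4, and a urea-type carbonyl group that takes no part in the list of changes. C7 is joined to C9, the carbon that bears two methyl groups. H4 sits on O4. The products are `C[CH2:9]C`, in which C9 now holds the former H4, and `[CH2:7]=[N+:3]([O-:4])C(N)=O`, in which N3 is drawn with a positive formal charge, O4 with a negative one, and C7 as a terminal methylene. One molecule goes in and two come out. The atoms that take part, read round, are H4, O4, N3, C7 and C9.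

What has to be known? How do the three bonds stand at the start of the stretch in which they change, and what is the energy there? Where on that stretch does the transition state lie, and how high is it? Do the bonds change in one go or in separate stages? And how does the hydrogen divide itself between O4 and C9 at the top?

Two conventions are needed, or the numbers mean nothing. One concerns the energies: what follows is electronic energy at B3LYP-D3(BJ)/def2-SVP in the gas phase wherever nothing else is named, with each barrier counted from the minimum at the reactant end of the path. The other concerns the bonds: by bond order is meant the Wiberg bond order in the IAO basis.

Now to the reactant end of the path. The things to look at are the gap between C9 and H4, the length of the carbon-carbon bond that has to go, and the hold of O4 on its hydrogen. In the calculation, 2% into the stretch of the path in which the bonds change, the electronic energy at B3LYP-D3(BJ)/def2-SVP in the gas phase stands at 18.9 kcal/mol above the minimum at the reactant end of the path; C9-H4 is 1.97 Å long (bond order 0.03), C9-C7 is 1.76 Å long (0.91), O4-H4 is 0.97 Å long (0.81).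

Next, the shape of the path. The computed bond orders settle it: along the path the bonds change in one stage. As for the location of the top, the transition state lies at 63% of the stretch of the path in which the bonds change. A sceptic asks whether that position means anything in terms of the bonds themselves; judged by how far the bond changes have come, the transition state is central. The question about the hydrogen can be put at the same place, and there O4-H4 and C9-H4 are about equally far along at the transition state.

How high is that top? The optimised path has a barrier in electronic energy above the minimum at the reactant end of the path at B3LYP-D3(BJ)/def2-SVP in the gas phase that comes to 64.5 kcal/mol. One method alone is thin evidence, and a second energy evaluated on the same geometries yields a barrier in electronic energy above the minimum at the reactant end of the path at ωB97M-V/def2-TZVP//B3LYP-D3(BJ)/def2-SVP in the gas phase that comes to 71.0 kcal/mol.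

What remains is the far side of the saddle point. Look again at the same three distances: which atom holds H4 now, and what is left between C9 and C7? On the product side, 74% into the stretch of the path in which the bonds change, the electronic energy at B3LYP-D3(BJ)/def2-SVP in the gas phase stands at 56.0 kcal/mol above the minimum at the reactant end of the path; C9-H4 is 1.14 Å long (bond order 0.74), C9-C7 is 2.38 Å long (0.14), O4-H4 is 1.53 Å long (0.16).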